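The bonds to be made and broken, named by their atom labels, are read from the reaction as drawn: `[BH3-:4][NH3+:5].COC[C:3](c1ccco1)=[O:6]>>[BH2:4][NH2:5].COC[C@H:3](c1ccco1)[OH:6]`. The step drawn here, read from left to right, is a transfer of two hydrogens from an amine borane to a carbonyl group. H4-C3 and H5-O6 form, while B4-H4 and H5-N5 break, and C3-O6 drops to a single bond. In the amine borane, a boron atom, B4, is joined to a nitrogen atom, N5. B4 carries a formal negative charge and three hydrogens, H4 among them; N5 carries a formal positive charge and three hydrogens, H5 among them. The other reactant is a ketone, with C3 double-bonded to O6. C3 also carries a methoxymethyl group, attached through its methylene carbon, and a furan ring, attached through the ring carbon next to the ring oxygen. That ring has five atoms, four carbons and one oxygen. On the product side, B4 and N5 each bear two hydrogens and no formal charge. O6 and H5 make up a hydroxyl group on C3, which now carries four different groups and is drawn with a defined configuration. No structure was relaxed in a solvent model: each such model acts on the gas-phase geometries as they are; each barrier stands above the separated molecules; the level is B3LYP-D3(BJ)/def2-SVP throughout, and the kind of energy is electronic. This step's barrier is 11.4 kcal/mol in a conductor-like polarizable continuum model of acetonitrile and 12.7 kcal/mol in the SMD (solvation model based on density) continuum model of acetonitrile; that makes a shift of +1.3 kcal/mol. Taking the 292 counted steps of the class together, a median shift of +1.4 kcal/mol is found, and a span of +1.1 kcal/mol to +1.6 kcal/mol for eight of ten; this step belongs to those counted and lies within that span. With a further step of the class in view, its barrier in the conductor-like model of acetonitrile plus 1.4 kcal/mol stands for the one in the SMD model of acetonitrile, the margin being 0.3 kcal/mol (so far does the span reach from its median); the margin tells how well the one model's barrier can stand in for the other's, nothing on either model's accuracy. Taking this step as the case, 11.4 kcal/mol plus 1.4 kcal/mol is 12.8 kcal/mol; computed in the SMD model of acetonitrile, the barrier is 12.7 kcal/mol; the two lie 0.1 kcal/mol apart, inside the margin; with nothing added the gap would be 1.3 kcal/mol.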